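Question: for the step `O[CH:6]=[O:2].[CH3:1][CH2:4][OH:7]>>[CH2:1]=[CH2:4].O[CH:6]([OH:2])[OH:7]`, how high is the barrier, and how does the number depend on the level of theory used on the same optimised structures?

Answer. Two bonds form: O7-C6 is a new bond between the hydroxyl oxygen of `[CH3:1][CH2:4][OH:7]` and the carbonyl carbon of `[O:2]=[CH:6]O`, and H1-O2 is a new bond between a methyl hydrogen and the carbonyl oxygen. Two bonds break: C1-H1 is lost at the methyl end and C4-O7 is lost at the carbon that carries the hydroxyl group. In the drawn structures C6-O2 drops to a single bond and C4-C1 rises to a double bond. The products are `[CH2:1]=[CH2:4]` and `O[CH:6]([OH:2])[OH:7]`. Following the labels round, H1, C1, C4, O7, C6 and O2 are each joined to the next by a bond that changes, and at the saddle point the reacting atoms form a ring of six atoms.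

The structures tell which bonds change; they do not tell the height of the saddle point. What does it cost to reach it from the two free molecules? A convention is needed for every energy below: what follows is electronic energy at B3LYP-D3(BJ)/def2-SVP in the gas phase wherever nothing else is named, with each barrier counted from the separated molecules. The saddle point and the minima on both sides were optimised at B3LYP-D3(BJ)/def2-SVP, and every other level is a single point on those structures.

At the level of the geometries, the calculation finds a barrier of 57.4 kcal/mol in electronic energy above the separated molecules at B3LYP-D3(BJ)/def2-SVP in the gas phase. Where do the products lie against the reactants? The answer is a reaction energy of 19.9 kcal/mol in electronic energy between the separate, relaxed molecules of the two sides at B3LYP-D3(BJ)/def2-SVP in the gas phase.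

What remains when the dispersion term is left out? The single points then yield a barrier of 61.2 kcal/mol in electronic energy above the separated molecules at B3LYP/def2-SVP//B3LYP-D3(BJ)/def2-SVP in the gas phase. Stated as a shift, at B3LYP-D3(BJ)/def2-SVP, in electronic energy, the D3(BJ) dispersion term lowers the barrier, counted from the separated molecules, by 3.9 kcal/mol. For the two sides of the equation, the same single points come to a reaction energy of 19.9 kcal/mol in electronic energy between the separate, relaxed molecules of the two sides at B3LYP/def2-SVP//B3LYP-D3(BJ)/def2-SVP in the gas phase.

What does the remaining level say, which differs in both parts of its name? Its single points lead to a barrier of 62.5 kcal/mol in electronic energy above the separated molecules at ωB97M-V/def2-TZVP//B3LYP-D3(BJ)/def2-SVP in the gas phase. The products are placed by a reaction energy of 16.9 kcal/mol in electronic energy between the separate, relaxed molecules of the two sides at ωB97M-V/def2-TZVP//B3LYP-D3(BJ)/def2-SVP in the gas phase. Against the level of the geometries, in electronic energy in the gas phase, the change from B3LYP-D3(BJ)/def2-SVP to ωB97M-V/def2-TZVP//B3LYP-D3(BJ)/def2-SVP raises the barrier, counted from the separated molecules, by 5.2 kcal/mol.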